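`N/C=[CH:8]\[C:3]([OH:7])=[CH2:6]`

Bonds to make and break: C8-C6 has to form and C3-C8 has to break, as drawn in `N/C=[CH:8]\[C:3]([OH:7])=[CH2:6]>>[H]/[O+:7]=[C-:3]\[CH2:6]/[CH:8]=C\N`. The class of this step gathers steps that start from one molecule, drawn from a public data set and recomputed alike, in each of which, as here, a carbon-carbon bond forms, a carbon-carbon bond breaks, a carbon-oxygen single bond becomes a double bond and a carbon-carbon double bond becomes a single bond. For the class it counts which bonds change and which of them share an atom, nothing else in the molecule; no member has more than 10 non-hydrogen atoms.

The reactant is a neutral open-chain diene with four carbons in the chain and no ring. C3 stands inside the chain and carries the hydroxyl group through O7. It has a double bond to C6, a methylene end, and a single bond to C8. C8 carries one hydrogen and has a double bond to an unlabelled carbon, and that carbon bears the amino group. In this step C8 shifts, with its amino-bearing double bond, from C3 to the neighbouring C6. C3-O7 rises to a double bond and C3-C6 drops to a single bond. At the saddle point the reacting atoms C3, C6 and C8 form a three-membered ring, with O7 outside it. New in the product is the methylene C6 as the link between C3 and C8. C3 now bears only O7 and C6, with a formal negative charge, and O7 bears a formal positive charge.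

On geometries from B3LYP-D3(BJ)/def2-SVP throughout: electronic energies in the gas phase, with barriers from the minimum at the reactant end of the path. From M06-2X/def2-TZVP to ωB97M-V/def2-TZVP this step's barrier goes from 68.9 kcal/mol to 69.1 kcal/mol: by +0.2 kcal/mol. The 73 steps of its class computed alike show -1.0 kcal/mol in the median for that change, eight of ten between -1.7 kcal/mol and 0.0 kcal/mol: this step lies over the upper end of that span. Take the barrier at M06-2X/def2-TZVP of a next step computed alike and add the median of its class; the barrier at ωB97M-V/def2-TZVP should lie within 1.0 kcal/mol of that: in the class itself that held for eight of ten or more of the steps. Taken as it is, this step's barrier at M06-2X/def2-TZVP misses the one at ωB97M-V/def2-TZVP by 0.2 kcal/mol; once the median is added the distance is 1.2 kcal/mol (the sum: 67.9 kcal/mol): outside the allowance; for this one step adding the median widens the miss. The 73 steps counted include this step.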